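`O=c1o[cH:1][cH:3][cH:5][c:8]1Cl.COB(OC)[C:7]#[CH:9]>>COB(OC)[C:7]1=[CH:9][C@@H:1]2OC(=O)[C@@:8]1(Cl)[CH:5]=[CH:3]2`

`O=c1o[cH:1][cH:3][cH:5][c:8]1F.COB(OC)[C:7]#[CH:9]>>COB(OC)[C:7]1=[CH:9][C@@H:1]2OC(=O)[C@@:8]1(F)[CH:5]=[CH:3]2`

As drawn, from left to right, either reaction is a Diels-Alder reaction of a 2-pyrone with an alkyne.

The single change between the chloro member and the fluoro member sits on C8 of the pyrone: the chloro member has chlorine there, and the fluoro member has fluorine. The pyrone ring holds an oxygen atom, and a ring carbon beside that oxygen is a carbonyl carbon. Going round from the ring oxygen, the next atoms are C1, C3, C5 and C8, and C8 is bonded to the carbonyl carbon. C1, C3 and C5 each carry a hydrogen. The partner is the same alkyne in both members: C7 carries a boron atom with two methoxy groups, and C9 carries a hydrogen.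

In both members two bonds form, C8-C7 and C1-C9, and no bond breaks. The C7-C9 triple bond becomes a double bond. C8-C5 and C3-C1 each drop to a single bond, and C5-C3 rises to a double bond. The changed halogen stands directly on C8, an atom that gains a bond.

Each product is a bridged bicyclic lactone. C1 and C8 are its bridgeheads, joined through C9 and C7, through C3 and C5, and through the ring oxygen and the carbonyl carbon. The halogen stays on C8, and the boron stays on C7.

The energies at both levels rest on the geometries optimised at B3LYP-D3(BJ)/def2-SVP; either member's barrier starts from the separated molecules; which barrier is the lower is said only for gaps over 1.0 kcal/mol; the kind of energy and the medium stay the same throughout: electronic energy, in the gas phase.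

The barriers at B3LYP/def2-SVP are 23.2 kcal/mol for the chloro member and 21.6 kcal/mol for the fluoro member; between the two lies a gap of 1.6 kcal/mol, the fluoro member being the lower.

The chloro member's barrier stands at 11.8 kcal/mol and the fluoro member's at 11.7 kcal/mol at B3LYP-D3(BJ)/def2-SVP: 0.1 kcal/mol apart, and so too close to call.

With the change of level the chloro member's barrier moves by -11.4 kcal/mol and the fluoro member's by -9.9 kcal/mol: the gap (the fluoro member's barrier less the chloro member's) goes from -1.6 kcal/mol to -0.1 kcal/mol and so moves by 1.5 kcal/mol.

Among 533 counted pairs that 315 reactions of the class form, a barrier's move has a median size of 9.3 kcal/mol, a gap's move one of 0.9 kcal/mol, and eight of ten gaps move by no more than 2.0 kcal/mol; of the 329 pairs whose gap is called at B3LYP/def2-SVP, the order is kept at B3LYP-D3(BJ)/def2-SVP by 238, turned round by 6 and too close to call for 85; the count holds this pair too.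

If a further pair of this class is in question, what the gap is at B3LYP/def2-SVP serves as the estimate at B3LYP-D3(BJ)/def2-SVP, and 2.0 kcal/mol is what eight of ten keep within; a barrier by itself moves by 9.3 kcal/mol in the median, at least twice as far as a gap (0.9 kcal/mol); the 2.0 kcal/mol comes from the spread of the gaps' moves and holds nothing of the error of either level.

The gap of this pair moves by 1.5 kcal/mol, which lies within the 2.0 kcal/mol of eight in ten; the pair's order, called at B3LYP/def2-SVP, comes too close to call at B3LYP-D3(BJ)/def2-SVP.

How often such an estimate holds was counted on some computed cases of the class; for further cases it may hold less often.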